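The ring of atoms in which the bonds change holds six atoms at the saddle point of the step `CC(=O)/[CH:2]=[CH:8]/[CH:6]=[CH2:5].N#Cc1cccc([CH:3]=[O:7])c1>>CC(=O)[C@@H:2]1[CH:8]=[CH:6][CH2:5][C@H:3](c2cccc(C#N)c2)[O:7]1`: C2, C8, C6 and C5 come from the carbon chain of `[CH2:5]=[CH:6]/[CH:8]=[CH:2]/C(C)=O`, and C3 and O7 from the aldehyde group of `N#Cc1cccc([CH:3]=[O:7])c1`. Two bonds form: C5-C3 closes between the methylene end of the chain and the aldehyde carbon, and C2-O7 closes between the carbon that carries the acetyl group and the aldehyde oxygen. As drawn, C3-O7 drops to a single bond, C5-C6 drops to a single bond, C8-C2 drops to a single bond, and C6-C8 rises to a double bond. The drawn product is a six-membered ring that contains O7, with the acetyl group on C2 and the cyanophenyl group on C3. The step drawn here, read from left to right, is a hetero-Diels-Alder reaction of a diene with a heterodienophile. The saddle point is endo and s-cis: the non-reacting carbonyl group on C2 has its oxygen on the same side of its bond to C2 as the double bond C8-C2.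

The saddle point and the minima on both sides were optimised at B3LYP-D3(BJ)/def2-SVP; the other levels discussed here are single points on those geometries. How high is the barrier at the geometry's own level? What do B3LYP/def2-SVP and M06-2X/def2-TZVP give for this saddle point, and how far do the numbers differ from level to level?

Unless something else is named, barriers are counted from the separated molecules and given in electronic energy, in the gas phase, at B3LYP-D3(BJ)/def2-SVP. The step as optimised carries a 19.0 kcal/mol barrier at B3LYP-D3(BJ)/def2-SVP in the gas phase, in electronic energy, above the separated molecules. The single point with the dispersion term left out yields a 29.6 kcal/mol barrier at B3LYP/def2-SVP//B3LYP-D3(BJ)/def2-SVP in the gas phase, in electronic energy, above the separated molecules. The single point that changes both functional and basis set yields a 23.9 kcal/mol barrier at M06-2X/def2-TZVP//B3LYP-D3(BJ)/def2-SVP in the gas phase, in electronic energy, above the separated molecules.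

Now the reaction energies, in the same order of levels. The calculation assigns the step a -20.4 kcal/mol reaction energy at B3LYP-D3(BJ)/def2-SVP in the gas phase, in electronic energy, between the separate, relaxed molecules of the two sides. The single point with the dispersion term left out comes to a -12.3 kcal/mol reaction energy at B3LYP/def2-SVP//B3LYP-D3(BJ)/def2-SVP in the gas phase, in electronic energy, between the separate, relaxed molecules of the two sides. The remaining single point comes to a -23.7 kcal/mol reaction energy at M06-2X/def2-TZVP//B3LYP-D3(BJ)/def2-SVP in the gas phase, in electronic energy, between the separate, relaxed molecules of the two sides.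

What remains is the size of each shift in the barrier, and this discussion concerns these levels and this one saddle point alone. The dispersion term comes first. At B3LYP-D3(BJ)/def2-SVP, in electronic energy, the D3(BJ) dispersion term lowers the barrier, counted from the separated molecules, by 10.6 kcal/mol. Next comes the change of both functional and basis set. Going from B3LYP-D3(BJ)/def2-SVP to M06-2X/def2-TZVP//B3LYP-D3(BJ)/def2-SVP, in electronic energy in the gas phase, raises the barrier, counted from the separated molecules, by 4.9 kcal/mol.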